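Which way round does `C#[N+][NH-]` add to `C=CCC(C)C`, and what separates the two transition states?

In `[CH:4]#[N+:3][NH-:2]` a chain of three heavy atoms runs from C4 through N3 to N2. C4 carries one hydrogen and a triple bond to N3, N3 carries the formal positive charge, and N2 carries one hydrogen and the formal negative charge. In `CC(C)C[CH:8]=[CH2:1]` the double bond joins C8 and C1. C8 bears one hydrogen and the isobutyl group, while C1 is a methylene end with no group on it. Each partner has two unlike ends, and two pairings are open.

One pairing is the substituted carbon at carbon path, `[CH:4]#[N+:3][NH-:2].CC(C)C[CH:8]=[CH2:1]>>CC(C)C[C@H:8]1[CH:4]=[N:3][NH:2][CH2:1]1`: C4-C8 forms and N2-C1 forms. The other pairing is the substituted carbon at nitrogen path, `[CH:4]#[N+:3][NH-:2].CC(C)C[CH:8]=[CH2:1]>>CC(C)C[C@H:8]1[NH:2][N:3]=[CH:4][CH2:1]1`: C4-C1 forms and N2-C8 forms. On either path C8-C1 drops to a single bond, and C4-N3 goes from a triple bond as drawn to a double bond. Both products hold a ring of five atoms with the isobutyl group on C8, which is bonded to C4 in one product and to N2 in the other. In the ring of either product, N3 is bonded to C4 and N2, and N2 still carries its hydrogen. The isobutyl group takes no part in the bond changes of either path.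

Three things are open. How far has each path come at its transition state? How high is each barrier? And where do the two transition states differ?

By bond order is meant the Wiberg bond order in the IAO basis, by charge the IAO charge, at B3LYP-D3(BJ)/def2-SVP. At the transition state of each path the reacting atoms form a ring of five atoms: C4, N3, N2, C8 and C1. As for the position along each path, the transition state is early in both paths.

Now the heights of the two transition states: barriers are counted from the separated molecules; unless something else is named they are given in electronic energy, in the gas phase, at ωB97M-V/def2-TZVP//B3LYP-D3(BJ)/def2-SVP. Set side by side, the barrier in electronic energy above the separated molecules at ωB97M-V/def2-TZVP//B3LYP-D3(BJ)/def2-SVP in the gas phase on the substituted carbon at nitrogen path, 8.3 kcal/mol, and that on the substituted carbon at carbon path, 9.1 kcal/mol, are about the same. Expressed as a gap, the barrier in electronic energy above the separated molecules at ωB97M-V/def2-TZVP//B3LYP-D3(BJ)/def2-SVP in the gas phase of the substituted carbon at carbon path and that of the substituted carbon at nitrogen path lie 0.8 kcal/mol apart, which counts as about the same. As the verdict on the two paths, the substituted carbon at nitrogen path and the substituted carbon at carbon path lie too close to name a winner.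

The two products are different rings, and the energy of the whole reaction is the next thing to read. For the two sides of each equation, the reaction energy in electronic energy between the separate, relaxed molecules of the two sides at ωB97M-V/def2-TZVP//B3LYP-D3(BJ)/def2-SVP in the gas phase on the substituted carbon at nitrogen path, -68.5 kcal/mol, is lower than that on the substituted carbon at carbon path, -66.9 kcal/mol.

What sets the two transition states apart? Across the pair, the two paths are about the same in the mean share of their change in bond order that the two forming bonds have made, the charge on C4, the charge on N2 and the synchronicity, all at the transition state. C8 and C1 are the atoms that change partners across the fork: each is bonded to C4 on one path and to N2 on the other. How is charge placed on these two carbons? The calculation places -0.14 e on C8 at the transition state of the substituted carbon at carbon path and -0.29 e on C1. Across the fork, the same two atoms carry -0.11 e on C8 at the transition state of the substituted carbon at nitrogen path and -0.31 e on C1.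

One further pair of barriers comes from the method that gave the geometries: the barrier in electronic energy above the separated molecules at B3LYP-D3(BJ)/def2-SVP in the gas phase on the substituted carbon at carbon path, 6.0 kcal/mol, is higher than that on the substituted carbon at nitrogen path, 4.8 kcal/mol.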